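Look at what sits on the reacting atoms, and begin with `[CH2:9]=[C:3]=O`. Here C9 is a bare methylene end that carries two hydrogens, and it is doubly bonded to C3. C3 in turn holds its own oxygen. Now take `[O:5]=[C:1]=CC(F)(F)F`. Its central carbon C1 is doubly bonded to O5 on one side. On the other side C1 is doubly bonded to a carbon that bears one hydrogen and the trifluoromethyl group. The trifluoromethyl group stands one carbon away from C1, and C3 and C9 have no such neighbour.

What has to happen on the way to `O=[C:3]1[CH2:9]/[C:1](=C/C(F)(F)F)[O:5]1`? Two bonds form: C9-C1 and C3-O5. C9-C3 drops to a single bond, and C1-O5 drops to a single bond. The product holds a four-membered ring with one oxygen in it. Read round the ring, its atoms are C3, C9, C1 and O5. C3 keeps its outer oxygen as a carbonyl group, and C1 stays doubly bonded to the carbon with the trifluoromethyl group, which now stands outside the ring.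

The step drawn here, read from left to right, is a [2+2] cycloaddition of two ketenes to a 4-alkylidene beta-lactone (the diketene type).

Which bond would you bet on from the structures alone? The forecaster reasoned that the central carbon of a ketene should be electrophilic and that its terminal carbon should be nucleophilic. It reasoned that the trifluoromethyl group would make C1 a much better electrophile and O5 a poorer donor. The parent ketene was expected to keep a comparatively electron-rich end at C9. Attack of C9 on C1 should therefore be the first event. The forecaster pictured a zwitterion-like arrangement at that stage, with negative charge on O5 and positive character on C3. O5 should then swing round and close onto C3. The path should pass a single transition state, and the forecaster expected the carbon-oxygen bond to form in a later, distinct stage. The forecaster judged the transition state to be central, midway along the leading carbon-carbon coordinate. The forecaster reasoned that the trifluoromethyl group would make the attack cheaper than in the unsubstituted dimerization.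

Now you can follow the path, and you need to fix what its numbers mean. Barriers are counted from the complex of the two partners; unless something else is named they are given in electronic energy, in the gas phase, at B3LYP-D3(BJ)/def2-SVP. By bond order is meant the Wiberg bond order in the IAO basis.

Where do the two new contacts stand near the start of the stretch? In the calculation, at 1% of the stretch of the path in which the bonds change the electronic energy at B3LYP-D3(BJ)/def2-SVP in the gas phase is 7.9 kcal/mol above the complex of the two partners, with C9-C1 at 2.47 Å (bond order 0.10), C3-O5 at 2.83 Å (0.02).

Where does the transition state lie? The transition state lies at 47% of the stretch of the path in which the bonds change. The blind forecast that the transition state would be central holds: judged by how far the bond changes have come, the transition state is central.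

And how high is that saddle point? The climb comes out as a barrier in electronic energy above the complex of the two partners at B3LYP-D3(BJ)/def2-SVP in the gas phase that comes to 20.8 kcal/mol. Right beside it stands a barrier in electronic energy above the complex of the two partners at ωB97M-V/def2-TZVP//B3LYP-D3(BJ)/def2-SVP in the gas phase that comes to 20.3 kcal/mol. For the height, the blind forecast of 23.0 kcal/mol for the barrier in electronic energy above the complex of the two partners at B3LYP-D3(BJ)/def2-SVP in the gas phase was 2.2 kcal/mol too high.

Do the two bonds change together or one after the other? Take each new bond in turn. C9-C1 is half changed at 35% of the stretch of the path in which the bonds change, and C3-O5 is half changed at 70% of that stretch. On the sequence, the blind forecast that C9-C1 would change before C3-O5 along the path holds: along the path C3-O5 lags behind C9-C1. The forecast that the path would run in two stages does not hold: along the path the bonds change in one stage.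

Now stay with the four ring atoms and go past the saddle point. What do the two new contacts look like there? Next, at 74% of the stretch of the path in which the bonds change the electronic energy at B3LYP-D3(BJ)/def2-SVP in the gas phase is 8.4 kcal/mol above the complex of the two partners, with C9-C1 at 1.53 Å (bond order 0.94), C3-O5 at 1.87 Å (0.54).

At 74% of that stretch the path is not yet at its end: the energy there lies 31.6 kcal/mol above the minimum at the product end of the path. The step comes with a -23.2 kcal/mol reaction energy in electronic energy between the minima at the two ends of the path at B3LYP-D3(BJ)/def2-SVP in the gas phase.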